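`COc1ccc(-c2ccc[c:6]([C:9](=O)[N:7]=[N+:3]=[N-:8])c2)cc1`

Let us begin with what stands on the board. Ring carbon C6 carries the carbonyl carbon C9. C9 carries the carbonyl oxygen and the azide chain, with N7 as its inner nitrogen and N3 and N8 beyond it. A second ring stands meta to C6 on the first ring, and that second ring bears a methoxy group para to the bond between the rings.

We write out the whole step: `COc1ccc(-c2ccc[c:6]([C:9](=O)[N:7]=[N+:3]=[N-:8])c2)cc1>>COc1ccc(-c2ccc[c:6]([N:7]=[C:9]=O)c2)cc1.[N:3]#[N:8]`.

As drawn, from left to right, this step is a Curtius rearrangement.

As drawn, C6-N7 forms, C6-C9 breaks and N7-N3 breaks, and N3 and N8 leave as dinitrogen. C9-N7 rises to a double bond, and N3-N8 to a triple bond.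

Now we ask how high the barrier is, starting from the structures alone. The forecaster reasoned that the step would run in one go with C6 bonded throughout. It reasoned that no charged or radical intermediate would form. An aryl ring should migrate somewhat more readily than a simple alkyl group. The methoxyphenyl group should help only slightly from its remote place. Lost conjugation between the carbonyl and the ring should push the other way. For the reaction energy, the forecaster argued that forming dinitrogen and the isocyanate would dominate, and it expected a step that gives off energy.

Energies are given in electronic energy at ωB97M-V/def2-TZVP//B3LYP-D3(BJ)/def2-SVP in the gas phase, unless something else is named, and a barrier is counted from the reactant at its lowest located minimum.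

The calculation places the saddle point at a barrier in electronic energy above the reactant at its lowest located minimum at ωB97M-V/def2-TZVP//B3LYP-D3(BJ)/def2-SVP in the gas phase that comes to 31.7 kcal/mol.

The blind forecast of 27.0 kcal/mol for the barrier in electronic energy above the reactant at its lowest located minimum at ωB97M-V/def2-TZVP//B3LYP-D3(BJ)/def2-SVP in the gas phase came out 4.7 kcal/mol too low.

We keep the saddle point and change the kind of energy. Zero-point energy brings us to a barrier in electronic energy with zero-point energy above the reactant at its lowest located minimum at ωB97M-V/def2-TZVP//B3LYP-D3(BJ)/def2-SVP in the gas phase that comes to 28.5 kcal/mol. Enthalpy comes next, with a barrier in enthalpy above the reactant at its lowest located minimum at ωB97M-V/def2-TZVP//B3LYP-D3(BJ)/def2-SVP in the gas phase that comes to 29.1 kcal/mol. The harmonic treatment of free energy gives a barrier in free energy (harmonic, 1 atm) above the reactant at its lowest located minimum at ωB97M-V/def2-TZVP//B3LYP-D3(BJ)/def2-SVP in the gas phase that comes to 27.0 kcal/mol. Treating the low modes after Grimme, we arrive at a barrier in free energy (low modes after Grimme, 1 atm) above the reactant at its lowest located minimum at ωB97M-V/def2-TZVP//B3LYP-D3(BJ)/def2-SVP in the gas phase that comes to 27.6 kcal/mol.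

For a dissolved species, the standard state of a free energy is a concentration of a mole per litre. With that standard state we have a barrier in free energy (low modes after Grimme, 1 M) above the reactant at its lowest located minimum at ωB97M-V/def2-TZVP//B3LYP-D3(BJ)/def2-SVP in the gas phase that comes to 27.6 kcal/mol.

Now the starting point of the count. The path has a minimum at its reactant end, and the count can start there as well. From that zero we have a barrier in electronic energy above the minimum at the reactant end of the path at ωB97M-V/def2-TZVP//B3LYP-D3(BJ)/def2-SVP in the gas phase that comes to 31.7 kcal/mol.

Where does the step lead? The path closes on a -54.3 kcal/mol reaction energy in electronic energy between the minima at the two ends of the path at ωB97M-V/def2-TZVP//B3LYP-D3(BJ)/def2-SVP in the gas phase. We also find a -46.4 kcal/mol reaction energy in electronic energy between the minima at the two ends of the path at B3LYP-D3(BJ)/def2-SVP in the gas phase. The two sides give a -53.0 kcal/mol reaction energy in electronic energy between the separate, relaxed molecules of the two sides at ωB97M-V/def2-TZVP//B3LYP-D3(BJ)/def2-SVP in the gas phase.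

The blind forecast of -45.0 kcal/mol for the reaction energy in electronic energy between the separate, relaxed molecules of the two sides at ωB97M-V/def2-TZVP//B3LYP-D3(BJ)/def2-SVP in the gas phase came out 8.0 kcal/mol too high.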